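`O=[c:7]1[o:2][c:3](-c2ccc(Cl)cc2)[n:1][s:9]1>>O=[C:7]=[O:2].Clc1ccc([C:3]#[N+:1][S-:9])cc1`

`O=[c:7]1[o:2][c:3](-c2ccccc2F)[n:1][s:9]1>>O=[C:7]=[O:2].Fc1ccccc1[C:3]#[N+:1][S-:9]`

As drawn, from left to right, either reaction is a loss of carbon dioxide from a 1,3,4-oxathiazol-2-one to a nitrile sulfide.

Both the 4-chlorophenyl member and the 2-fluorophenyl member start from the same five-membered ring, with the same labels on its atoms. Going round it, C7 carries a carbonyl oxygen outside the ring and is bonded to O2, O2 to C3, C3 to N1, N1 to S9, and S9 back to C7. Two ring bonds break, C3-O2 and S9-C7, and no bond forms between atoms that were apart. C7-O2 rises to a double bond, so C7 leaves with O2 and the carbonyl oxygen as carbon dioxide. C3-N1 is drawn as a triple bond in the other product, and N1 stays bonded to S9. That product is an open chain of C3, N1 and S9, with a positive charge on N1 and a negative charge on S9. The one group that changes is the aryl group on C3, and C3 is an atom that loses a bond. In the 4-chlorophenyl member, the benzene ring has chlorine para to the carbon bonded to C3. In the 2-fluorophenyl member, it has fluorine on the ring carbon next to that carbon. Each nitrile sulfide keeps its aryl group on C3.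

No lower barrier is named where the two lie within 1.0 kcal/mol; each structure is the one optimised at B3LYP-D3(BJ)/def2-SVP, whatever the level of its energy; both members' barriers are counted from the reactant at its lowest located minimum; the numbers compared are electronic energies in the gas phase.

The barriers at M06-2X/def2-TZVP are 40.9 kcal/mol for the 4-chlorophenyl member and 38.7 kcal/mol for the 2-fluorophenyl member, a gap of 2.2 kcal/mol with the 2-fluorophenyl member as the lower.

The 4-chlorophenyl member's barrier stands at 42.0 kcal/mol and the 2-fluorophenyl member's at 39.8 kcal/mol at ωB97M-V/def2-TZVP; the 2-fluorophenyl member's is the lower by 2.2 kcal/mol.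

Between M06-2X/def2-TZVP and ωB97M-V/def2-TZVP the two barriers move by +1.1 kcal/mol (the 4-chlorophenyl member) and +1.1 kcal/mol (the 2-fluorophenyl member); the gap, the 2-fluorophenyl member's barrier less the 4-chlorophenyl member's, stays at -2.2 kcal/mol: unchanged to the tenth.

Among 189 counted pairs that 157 reactions of the class form, a barrier's move has a median size of 1.1 kcal/mol, a gap's move one of 0.1 kcal/mol, and eight of ten gaps move by no more than 0.3 kcal/mol; the order that is called at M06-2X/def2-TZVP, in 97 pairs, stands at ωB97M-V/def2-TZVP in 96, is turned round in none and is too close to call in 1; the count takes in this pair too.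

Where a further pair of the class comes in, carry the gap over from M06-2X/def2-TZVP to ωB97M-V/def2-TZVP unchanged and allow 0.3 kcal/mol, which covers eight cases of ten; the barriers themselves move at least twice as far: 1.1 kcal/mol in the median against 0.1 kcal/mol; how true either level is lies outside these numbers.

For this pair the gap's move is 0.0 kcal/mol: within the 0.3 kcal/mol that covers eight cases of ten; the 2-fluorophenyl member has the lower barrier at M06-2X/def2-TZVP and at ωB97M-V/def2-TZVP alike: the order holds.

How often such an estimate holds was counted on some computed cases of the class; for further cases it may hold less often.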